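`C[C:6]1=[C:9](Oc2ccccc2)[CH2:8]O[CH2:3]1>>C[c:6]1[c:9](Oc2ccccc2)[cH:8]o[cH:3]1.[H][H]`

`C[C:6]1=[C:9](Cc2ccccc2)[CH2:8]O[CH2:3]1>>C[c:6]1[c:9](Cc2ccccc2)[cH:8]o[cH:3]1.[H][H]`

The two reactions shown share their class: either one, taken from left to right as drawn, is a loss of dihydrogen from a five-membered ring (a 1,4-elimination across the ring).

The single change between the two structures is the group on C9: a phenoxy group, bound through its oxygen atom, in the phenoxy member, and a benzyl group, bound through its methylene carbon, in the benzyl member. The left-hand side of each reaction is one molecule, a five-membered ring of C3, C6, C9, C8 and a ring oxygen, with C3 and C8 as the methylene carbons flanking that oxygen and a double bond between C9 and C6. The right-hand side is two molecules: a substituted furan and dihydrogen. H8-H3 forms, a bond between two hydrogen atoms that sit on different carbons, C8 and C3, on the left-hand side. H8-C8 breaks, and C3-H3 breaks. In the ring, C8-C9 rises to a double bond, C6-C3 rises to a double bond, and C9-C6 drops to a single bond. On both sides the changed group sits on C9. That places it on an atom shared by two of those ring bonds, C8-C9 and C9-C6, and next to C8, one of the carbons that gives up a hydrogen. C6 stands between it and C3.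

Both reaction energies are defined alike: the difference between the separate, relaxed molecules of the two sides, with the left-hand side subtracted; the same structures, optimised at B3LYP-D3(BJ)/def2-SVP, are used for both kinds of energy, and the harmonic frequencies come from that level; reaction energies are ranked with their signs, the more negative being the lower, and not ranked at 1.0 kcal/mol or less apart; the reaction energies compared come from the single level B3LYP-D3(BJ)/def2-SVP, for the gas phase; the zero-point-corrected energy of a molecule is its electronic energy together with what its harmonic vibrations hold at absolute zero. In electronic energy the reaction energy of the phenoxy member is 15.5 kcal/mol and that of the benzyl member 14.0 kcal/mol: the benzyl member is lower in reaction energy by 1.5 kcal/mol. The phenoxy member has a reaction energy of 7.8 kcal/mol in the zero-point-corrected energy, the benzyl member one of 6.4 kcal/mol: the benzyl member is lower in reaction energy by 1.4 kcal/mol. The benzyl member's reaction energy less the phenoxy member's equals the energy of an exchange on paper, in which the benzyl member's reaction runs forwards and the phenoxy member's backwards. From electronic energy to the zero-point-corrected energy, -7.7 kcal/mol is the shift of the phenoxy member's reaction energy and -7.6 kcal/mol that of the benzyl member's; the difference was -1.5 kcal/mol and becomes -1.4 kcal/mol: a change of 0.1 kcal/mol. The count for this class covers 213 pairs built from 178 reactions: signs aside, the median is 7.7 kcal/mol for a reaction energy's shift and 0.1 kcal/mol for a difference's change, and 0.1 kcal/mol bounds the change in eight pairs out of ten; for the 88 pairs that can be ranked in electronic energy, the ranking in the zero-point-corrected energy is the same in 80, reversed in none and too close to call in 8; this pair was itself counted. Looking ahead to the next pair of this class, carry the difference in electronic energy over unchanged; eight times out of ten the difference in the zero-point-corrected energy lies within 0.1 kcal/mol of that; the ranking is kept in 80 of 88 ranked pairs; the 0.1 kcal/mol of a difference compares with 7.7 kcal/mol for a reaction energy on its own: at least double; whether the harmonic treatment is right in itself, these counts do not say. In this pair the difference changes by 0.1 kcal/mol, within the rule's 0.1 kcal/mol; the ranking is the same both times: the benzyl member lies lower in electronic energy and in the zero-point-corrected energy.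

How often such an estimate holds was counted on some computed cases of the class; for further cases it may hold less often.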